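Student: How high is the barrier for this step, and what does its transition state look like?

Tutor: Faced with `C=C[N:6]=[N+:5]=[N-:7].CC(C)O[CH:3]=[C:2](C)C>>C=C[N:6]1[N:5]=[N:7][C@@H:3](OC(C)C)[C:2]1(C)C`, the forecaster reasoned that the alkoxy group should raise the electron density on C2. The step drawn here, read from left to right, is a 1,3-dipolar cycloaddition of an azide to an alkene. Partner A is `C=C[N:6]=[N+:5]=[N-:7]`, which bears N5, N6 and N7, and partner B is `C[C:2](C)=[CH:3]OC(C)C`, which bears C2 and C3.

First read the drawing. N6 carries the vinyl group, N5 is the central nitrogen of the azide and N7 is its terminal nitrogen. C3 carries the isopropoxy group and one hydrogen, and C2 carries two methyl groups. Two bonds form, N6-C2 and N7-C3. C2-C3 drops to a single bond, and N6-N5 does too. The product ring holds five atoms.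

Now follow the forecast from there. The forecaster reasoned that C2 would be the nucleophilic end of the alkene and would attach to the substituted nitrogen N6. It expected N6-C2 to be the shorter of the two forming bonds at the transition state. The two methyl groups on C2 should still hold that bond somewhat longer than an unsubstituted end would. The forecaster thought that C3 would be the less nucleophilic carbon, and that N7-C3 would therefore stay clearly longer. For the barrier above the complex, the forecaster judged that an unactivated azide meeting this alkene should face one neither very low nor very high. It reasoned that both forming bonds would stay well over a single-bond length and that the ring would be far from closed. The forecaster concluded that the transition state would be early.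

Now to the calculation, which begins with the shape of the path: the path runs in one stage. The optimised saddle point has N6-C2 at 2.21 Å at the transition state; the forecast of 2.15 Å for N6-C2 proved 0.06 Å too short, which counts as a hit. The bond at the oxygen-bearing carbon appears as N7-C3 at 2.14 Å. The forecast of 2.45 Å for N7-C3 proved 0.31 Å too long. The guess that N6-C2 would be the shorter of the two forming bonds did not hold. For scale, the finished ring has N6-C2 at 1.48 Å at the product end of the path and N7-C3 at 1.48 Å.

Lengths give one view of the saddle point, and bond orders give another; the charges are IAO charges and the bond orders are of Wiberg's kind, in the IAO basis, at B3LYP-D3(BJ)/def2-SVP. The two new contacts carry N6-C2 with a bond order of 0.28 at the transition state and N7-C3 with a bond order of 0.35. Inside the azide we find N6-N5 with a bond order of 1.37 and N5-N7 with a bond order of 2.05, and the alkene has C2-C3 with a bond order of 1.42. N6-C2 has made 30% of its change in bond order, and N7-C3 has made 37% of its change in bond order. On average the two forming bonds stand at 33% of their change in bond order. The blind forecast that the transition state would be early holds: this is an early transition state.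

In which direction does charge move? Partner B has given up 0.18 e of charge at the transition state, and partner A has taken up 0.18 e of charge at the transition state. On the orbital side, the gap from the HOMO of partner A to the LUMO of partner B at B3LYP-D3(BJ)/def2-SVP, 7.6 eV, is larger than the gap from the HOMO of partner B to the LUMO of partner A at B3LYP-D3(BJ)/def2-SVP, 4.5 eV.

That leaves the energies, and unless something else is named, barriers are counted from the complex of the two partners and given in electronic energy, in the gas phase, at ωB97M-V/def2-TZVP//B3LYP-D3(BJ)/def2-SVP. Start with the price of reshaping the partners: the 24.2 kcal/mol of electronic energy to distort partner A, the 10.2 kcal/mol of electronic energy to distort partner B and the electronic interaction energy of -19.8 kcal/mol between them add up to the barrier of 14.6 kcal/mol in electronic energy above the separated molecules at B3LYP-D3(BJ)/def2-SVP in the gas phase. The step as a whole comes with a reaction energy that comes to -25.8 kcal/mol in electronic energy between the minima at the two ends of the path at ωB97M-V/def2-TZVP//B3LYP-D3(BJ)/def2-SVP in the gas phase. So to your question on height: the calculation arrives at a barrier of 27.4 kcal/mol in electronic energy above the complex of the two partners at ωB97M-V/def2-TZVP//B3LYP-D3(BJ)/def2-SVP in the gas phase. The blind forecast of 17.0 kcal/mol for the barrier in electronic energy above the complex of the two partners at ωB97M-V/def2-TZVP//B3LYP-D3(BJ)/def2-SVP in the gas phase proved 10.4 kcal/mol too low.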